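The step as drawn is `CC[N+:3](=[CH2:6])[O-:4].C/[N:5]=[CH:1]/CC(F)(F)F>>CC[N:3]1[CH2:6][N:5](C)[C@@H:1](CC(F)(F)F)[O:4]1`. Begin with what sits on the reacting atoms. N3 carries the positive formal charge and an ethyl group, O4 carries the negative formal charge, and C6 is a methylene end with hydrogens alone. In the other partner, N5 carries a methyl group, while C1 carries one hydrogen and a methylene linked to the trifluoromethyl group. Two bonds must form, C6-N5 and O4-C1, and the product holds a ring of five atoms: N3, C6, N5, C1 and O4. C6-N3 drops to a single bond, and N5-C1 drops to a single bond. As drawn, from left to right, this step is a 1,3-dipolar cycloaddition of a nitrone to an imine.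

How high is the barrier of this step? And what has to be known before any one number can answer that: which kind of energy, and counted from where? First the terms: unless something else is named, an energy here is an electronic energy at ωB97M-V/def2-TZVP on geometries from B3LYP-D3(BJ)/def2-SVP in the gas phase, and a barrier is counted from the separated molecules. This step's numbers are for its exo transition state.

What does the bare saddle point cost? The calculation gives a barrier of 15.1 kcal/mol in electronic energy above the separated molecules at ωB97M-V/def2-TZVP//B3LYP-D3(BJ)/def2-SVP in the gas phase. That count leaves the vibrations out, and a sceptic asks what they contribute. With zero-point energy included, the step has a barrier of 16.8 kcal/mol in electronic energy with zero-point energy above the separated molecules at ωB97M-V/def2-TZVP//B3LYP-D3(BJ)/def2-SVP in the gas phase. Enthalpy is the next kind to check, and there the saddle point carries a barrier of 16.1 kcal/mol in enthalpy above the separated molecules at ωB97M-V/def2-TZVP//B3LYP-D3(BJ)/def2-SVP in the gas phase. What about free energy? The harmonic treatment brings a barrier of 29.4 kcal/mol in free energy (harmonic, 1 atm) above the separated molecules at ωB97M-V/def2-TZVP//B3LYP-D3(BJ)/def2-SVP in the gas phase.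

Can the soft vibrations be trusted as harmonic? The treatment of low modes after Grimme gives each vibration an entropy between that of a harmonic oscillator and that of a free rotor, the softer vibration lying closer to the rotor, while zero-point energy and enthalpy stay harmonic. Treated this way, the step has a barrier of 30.4 kcal/mol in free energy (low modes after Grimme, 1 atm) above the separated molecules at ωB97M-V/def2-TZVP//B3LYP-D3(BJ)/def2-SVP in the gas phase.

The standard state still has to be named. On the molar scale, the harmonic treatment brings a barrier of 27.6 kcal/mol in free energy (harmonic, 1 M) above the separated molecules at ωB97M-V/def2-TZVP//B3LYP-D3(BJ)/def2-SVP in the gas phase. Low modes after Grimme on that scale bring a barrier of 28.5 kcal/mol in free energy (low modes after Grimme, 1 M) above the separated molecules at ωB97M-V/def2-TZVP//B3LYP-D3(BJ)/def2-SVP in the gas phase.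

Every barrier so far starts from the separated molecules. Yet the two partners also form a complex, the minimum at the reactant end of the path, and a count can start there. From that complex, the same saddle point stands at a barrier of 20.8 kcal/mol in electronic energy above the complex of the two partners at ωB97M-V/def2-TZVP//B3LYP-D3(BJ)/def2-SVP in the gas phase. In harmonic free energy on the molar scale, this start yields a barrier of 24.3 kcal/mol in free energy (harmonic, 1 M) above the complex of the two partners at ωB97M-V/def2-TZVP//B3LYP-D3(BJ)/def2-SVP in the gas phase. How far apart do the two zeros lie? Counted from the complex of the two partners the barrier in electronic energy at B3LYP-D3(BJ)/def2-SVP in the gas phase is 8.2 kcal/mol higher than counted from the separated molecules. Keep basis-set superposition in mind: with a double-zeta basis, partners that sit close use each other's basis functions, so the complex and the saddle point both come out a few kcal/mol too low relative to the separated molecules.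

Where does the step lead? The step shows a reaction energy of -14.9 kcal/mol in electronic energy between the minima at the two ends of the path at B3LYP-D3(BJ)/def2-SVP in the gas phase. The path closes with a reaction energy of -19.7 kcal/mol in electronic energy between the minima at the two ends of the path at ωB97M-V/def2-TZVP//B3LYP-D3(BJ)/def2-SVP in the gas phase.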